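`CC[N:6]=[N+:1]=[N-:9].C[C:7]1=[CH:5]C1>>CC[N:6]1[N:1]=[N:9][C@@H:5]2C[C@:7]12C`

`N#Cc1ccc([N:6]=[N+:1]=[N-:9])cc1.C[C:7]1=[CH:5]C1>>C[C@:7]12C[C@H:5]1[N:9]=[N:1][N:6]2c1ccc(C#N)cc1`

Read from left to right, both reactions drawn here are of one class: each is a 1,3-dipolar cycloaddition of an azide to an alkene.

The alkene partner is common to both reactions: a cyclopropene, a three-membered carbon ring with its double bond between C7 and C5. C7 carries a methyl group, C5 carries one hydrogen, and the third ring atom is a methylene carbon. The second partner in each reaction is an organic azide, a chain of three nitrogen atoms running from N6 through N1 to N9, with a formal positive charge on N1 and a formal negative charge on N9. In both the ethyl member and the 4-cyanophenyl member, two bonds form: N6-C7 and N9-C5. No bond breaks outright. C7-C5 drops to a single bond, and N6-N1 drops to a single bond. The one group that is changed stands directly on N6, an atom of the new bond N6-C7. In the ethyl member, N6 is bonded to the methylene carbon of an ethyl group. In the 4-cyanophenyl member, N6 is bonded to a carbon of a benzene ring, and the cyano group stands on the ring carbon opposite that position. Each product is a bicycle: a five-membered ring of N6, N1, N9, C5 and C7 shares the C7-C5 bond with the three-membered carbon ring. The five-membered ring has its double bond between N1 and N9, and the methyl group stays on C7.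

The geometries come from B3LYP-D3(BJ)/def2-SVP for both kinds of energy, the harmonic frequencies from the same level; the two barriers have one kind of zero: the separated molecules; no lower barrier is named where the two lie within 1.0 kcal/mol; the level B3LYP-D3(BJ)/def2-SVP and the gas phase hold for every barrier here; 298.15 K and 1 atm, ideal gas, are the conditions of the free energies; at the saddle point the two molecules move as one: of two molecules' translation and rotation only one molecule's is left, and the free energy counts that loss where the electronic energy does not.

The barriers in electronic energy are 9.5 kcal/mol for the ethyl member and 8.7 kcal/mol for the 4-cyanophenyl member; with 0.8 kcal/mol between the two, the barriers are too close to call.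

For the ethyl member the barrier in free energy is 22.9 kcal/mol, for the 4-cyanophenyl member it is 21.5 kcal/mol; the gap is 1.4 kcal/mol, and the lower barrier is the 4-cyanophenyl member's.

Going from electronic energy to free energy, the barrier of the ethyl member moves by +13.4 kcal/mol, that of the 4-cyanophenyl member by +12.8 kcal/mol; with its sign, as the 4-cyanophenyl member's barrier less the ethyl member's, the gap reads -0.8 kcal/mol and then -1.4 kcal/mol: a move of 0.6 kcal/mol.

With 490 pairs of 505 reactions of this class counted, a single barrier moves by a median of 13.8 kcal/mol, the gap of a pair by a median of 0.5 kcal/mol, signs left aside; eight of ten gaps keep within 1.0 kcal/mol; among the 278 pairs with a called gap in electronic energy the order is the same in free energy for 222, the other way round for none and too close to call for 56; this pair is one of those counted.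

With a further pair of the class in view, take the gap in electronic energy as the estimate of the gap in free energy, usually to within 1.0 kcal/mol; a single barrier is another matter: its median move, 13.8 kcal/mol, is at least twice the gap's, 0.5 kcal/mol; none of these numbers says how accurate the harmonic treatment is.

This pair's own move of the gap, 0.6 kcal/mol, lies within the 1.0 kcal/mol of eight in ten; too close to call in electronic energy, the pair's order is called in free energy: the 4-cyanophenyl member has the lower barrier.

How often such an estimate holds was counted on some computed cases of the class; for further cases it may hold less often.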